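The forecaster thought of a thermal electrocyclic ring closure on seeing these structures: an open five-carbon cation would curl round and join its two ends. Labelled, the whole step is `Fc1c(F)c(F)[c:3](/[CH:5]=[CH:6]/[CH+][CH:1]=[CH2:2])c(F)c1F>>Fc1c(F)c(F)[c:3]([C@@H:5]2[CH2:2][CH+:1]C=[CH:6]2)c(F)c1F`. The chain as drawn runs C2, C1, a middle carbon bearing the formal positive charge, C6, C5. C2 is a free methylene end, and C5 carries the pentafluorophenyl ring through C3. Closing C2-C5 gives a five-membered ring in which C5 is saturated and still bears the aryl group, with the positive charge drawn on C1. One bond forms here. C2-C1, C6-C5 and C5-C3 stay in place on both sides of the arrow.

The forecaster reasoned toward three things: the barrier, the C2-C5 distance at the transition state and where that transition state should sit. The forecaster reasoned that the aryl group on C5 could share in the positive charge of the open cation. The forecaster argued that a strongly electron-poor ring would share only weakly, so the open form should draw no great stabilisation from it. Closure would cut the aryl group off from the cation; the forecaster reasoned that the loss should stay small since the ring offered so little at the start. The swap of a pi bond for a sigma bond in a cation was expected to leave the step moderately downhill. The forecaster inferred a definite barrier height from that chain of thought.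

For the geometry, the forecaster assumed that the forming bond should still be some way longer than the final single bond at the transition state. The two ends should be partly twisted toward their final orientation at that point. The forecaster judged the exothermicity moderate, and it reasoned that the transition state should sit midway between the open and closed forms.

Now the calculation. Throughout, energies are given in electronic energy with zero-point energy at ωB97M-V/def2-TZVP//B3LYP-D3(BJ)/def2-SVP in the gas phase, unless something else is named, and a barrier is counted from the reactant at its lowest located minimum.

Closing the ring takes a barrier in electronic energy with zero-point energy above the reactant at its lowest located minimum at ωB97M-V/def2-TZVP//B3LYP-D3(BJ)/def2-SVP in the gas phase that comes to 12.8 kcal/mol. The blind forecast of 13.0 kcal/mol for the barrier in electronic energy with zero-point energy above the reactant at its lowest located minimum at ωB97M-V/def2-TZVP//B3LYP-D3(BJ)/def2-SVP in the gas phase was 0.2 kcal/mol too high, which counts as a hit. The step as a whole carries a reaction energy of -5.1 kcal/mol in electronic energy with zero-point energy between the separate, relaxed molecules of the two sides at ωB97M-V/def2-TZVP//B3LYP-D3(BJ)/def2-SVP in the gas phase. The path runs in one stage, and the saddle point has a single imaginary frequency of 370i cm-1.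

On to the new bond. The optimised saddle point has C2-C5 at 2.07 Å at the transition state. The forecast of 2.15 Å for C2-C5 was 0.08 Å too long, which counts as a hit. The path then ends with C2-C5 at 1.55 Å at the product end of the path.

For the electronic side of the step, bond orders are Wiberg bond orders in the IAO basis and charges are IAO charges, at B3LYP-D3(BJ)/def2-SVP. The methylene end carries a charge of -0.17 e on C2 at the reactant end of the path, then a charge of -0.20 e on C2 at the transition state. The aryl-bearing end carries a charge of 0.00 e on C5 at the reactant end of the path, then a charge of -0.05 e on C5 at the transition state.

Bond by bond, the saddle point shows a bond order of 0.46 for C2-C5, and C2-C5 has covered 44% of the way to its product bond order. The neighbouring bonds stand at a bond order of 1.40 for C2-C1, a bond order of 1.24 for C6-C5 and a bond order of 1.15 for C5-C3. As to where the saddle point sits on the way from open chain to ring, the blind forecast that the transition state would be central holds: this is a central transition state.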